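The reactant `N[C@H:2]1[NH:9][C:7](=O)[C@H:6]1N` is a four-membered lactam. Its ring runs from C2 to N9, from N9 to the carbon C7 that bears the oxygen, from C7 to C6, and from C6 back to C2. C2 and C6 carry one amino group apiece. The products are the diaminoethene `N/[CH:2]=[CH:6]\N` and isocyanic acid `O=[C:7]=[NH:9]`, so the ring is cut into two pieces of two ring atoms. Read off the drawings, C6-C7 breaks and C2-N9 breaks. The two ring bonds that stay are redrawn: C2-C6 rises to a double bond in the ethene, and N9-C7 rises to a double bond in the isocyanic acid. The reacting atoms form a ring of four atoms at the transition state, the same four atoms that make up the lactam ring.

How high is the barrier of such a cleavage, if nothing is yet calculated for this molecule? One way to a number is to place the reaction among others that change the same bonds and to read a typical value from them. The class is defined by the bonds that break and change their bond order (C6-C7 and C2-N9 break, and C2-C6 and N9-C7 change their bond order), by one reactant molecule and by the RGD1 data set, computed anew at B3LYP-D3(BJ)/def2-SVP; nothing else is shared by rule. The numbers of the class are counted over the 40 reactions of this class from the RGD1 data set that we have computed anew, each with a path of our own that joins its two ends. On the energies, unless something else is named, an energy here is an electronic energy at ωB97M-V/def2-TZVP on geometries from B3LYP-D3(BJ)/def2-SVP in the gas phase, and a barrier is counted from the minimum at the reactant end of the path. The count over this set gives a median barrier of the class of 51.0 kcal/mol in electronic energy above the minimum at the reactant end of the path. Toward the bottom of the spread stands a 10th-percentile barrier of the class of 37.8 kcal/mol. The energy change from end to end is described by a median reaction energy of the class of 22.0 kcal/mol in electronic energy.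

What does this set say about the diamino lactam itself? Set against the later calculation, the class card's estimate of 51.8 kcal/mol for the barrier in electronic energy above the minimum at the reactant end of the path at ωB97M-V/def2-TZVP//B3LYP-D3(BJ)/def2-SVP in the gas phase, made without this reaction, came out 22.6 kcal/mol too high. How reliable is this way of estimating over the whole set? The test yields a mean absolute error of 11.5 kcal/mol for the card's own estimate of the barrier in electronic energy (the median of the other members), each member left out in turn.

The reaction's own path was then followed from the lactam to the two fragments. The saddle point on it corresponds to a 29.2 kcal/mol barrier in electronic energy above the minimum at the reactant end of the path at ωB97M-V/def2-TZVP//B3LYP-D3(BJ)/def2-SVP in the gas phase. For the reaction as a whole the calculation finds a reaction energy of 2.8 kcal/mol in electronic energy between the minima at the two ends of the path at ωB97M-V/def2-TZVP//B3LYP-D3(BJ)/def2-SVP in the gas phase. As for its place on the path, the saddle point is central.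

The lengths of the two breaking bonds remain. How far apart are C6 and C7 at the saddle points of the set? The distribution has a median C6-C7 length of 1.87 Å at the transition states of the class, between a 10th-percentile C6-C7 length of 1.69 Å and a 90th-percentile C6-C7 length of 2.57 Å. For the bond between the two carbon atoms of this lactam, the class card's estimate of 1.89 Å for C6-C7 at the transition state, made without this reaction, came out 0.27 Å too long. For the bond from carbon to nitrogen, the class card's estimate of 2.14 Å for C2-N9 at the transition state, made without this reaction, came out 0.41 Å too short. The optimised saddle point of this reaction has 1.62 Å for C6-C7 and 2.55 Å for C2-N9 at the transition state. Which of the two cleavages has gone further there? For this comparison, bond orders are Wiberg bond orders in the IAO basis, at B3LYP-D3(BJ)/def2-SVP. By that measure, at the transition state, C6-C7 is less advanced than C2-N9.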